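How high is the barrier for `Br[C:4]#[N+:5][O-:8].CCO[C:2](C)=[CH2:3]>>CCO[C@@:2]1(C)[O:8][N:5]=[C:4](Br)[CH2:3]1`, and how much does that number depend on the level of theory?

Let us start with the bonds, because they tell us what the saddle point has to do. Two bonds have to be made: C4-C3 and O8-C2. On the left, C4 carries the bromine and is joined to N5, which bears a formal positive charge, while O8 bears a formal negative charge. In the other molecule, C3 is the methylene end of the carbon-carbon double bond, and C2 is the carbon with the methyl and ethoxy groups. No bond has to break outright. C3-C2 drops to a single bond, and C4-N5 is drawn triple on the left and double on the right. In the product, C2, C3, C4, N5 and O8 stand in a five-membered ring, and both formal charges are gone.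

As drawn, from left to right, this step is a 1,3-dipolar cycloaddition of a nitrile oxide to an alkene.

The saddle point and the minima on both sides were optimised at B3LYP-D3(BJ)/def2-SVP. The two other levels we will look at, B3LYP-D3(BJ)/def2-TZVP and ωB97M-V/def2-TZVP, are single points on those geometries. That leaves two open questions for you to keep in mind. What barrier does each level give, and how far apart do the values lie?

The setting, unless another is named: electronic energy, B3LYP-D3(BJ)/def2-SVP, the gas phase, with a barrier measured from the separated molecules. Our starting value is a barrier of 5.5 kcal/mol in electronic energy above the separated molecules at B3LYP-D3(BJ)/def2-SVP in the gas phase. Now keep the geometries and take the next basis set, and the calculation arrives at a barrier of 7.6 kcal/mol in electronic energy above the separated molecules at B3LYP-D3(BJ)/def2-TZVP//B3LYP-D3(BJ)/def2-SVP in the gas phase. The last single point, with its different functional, yields a barrier of 11.6 kcal/mol in electronic energy above the separated molecules at ωB97M-V/def2-TZVP//B3LYP-D3(BJ)/def2-SVP in the gas phase.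

Now the energy of the whole step, from one side of the arrow to the other. The geometry's own level gives a reaction energy that comes to -53.1 kcal/mol in electronic energy between the separate, relaxed molecules of the two sides at B3LYP-D3(BJ)/def2-SVP in the gas phase. The next single point brings a reaction energy that comes to -49.6 kcal/mol in electronic energy between the separate, relaxed molecules of the two sides at B3LYP-D3(BJ)/def2-TZVP//B3LYP-D3(BJ)/def2-SVP in the gas phase. The last one brings a reaction energy that comes to -60.9 kcal/mol in electronic energy between the separate, relaxed molecules of the two sides at ωB97M-V/def2-TZVP//B3LYP-D3(BJ)/def2-SVP in the gas phase.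

Finally, you can set each barrier against the starting value, taking the levels in the same order. Set against B3LYP-D3(BJ)/def2-SVP, B3LYP-D3(BJ)/def2-TZVP//B3LYP-D3(BJ)/def2-SVP raises the barrier, counted from the separated molecules, by 2.1 kcal/mol; both barriers are in electronic energy in the gas phase. Set against B3LYP-D3(BJ)/def2-SVP, ωB97M-V/def2-TZVP//B3LYP-D3(BJ)/def2-SVP raises the barrier, counted from the separated molecules, by 6.1 kcal/mol; both barriers are in electronic energy in the gas phase.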